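`CC(C)O[C@H:8]1[CH2:3][C@@H:1]2[CH:5]=[CH:10][C@H:4]1[CH:2]=[CH:7]2`

Bonds to track here are C1-C3 and C4-C8, in the step as drawn: `CC(C)O[C@H:8]1[CH2:3][C@@H:1]2[CH:5]=[CH:10][C@H:4]1[CH:2]=[CH:7]2>>CC(C)O[CH:8]=[CH2:3].[cH:1]1[cH:5][cH:10][cH:4][cH:2][cH:7]1`. The step drawn here, read from left to right, is a retro-Diels-Alder loss of an alkene from a bicyclooctadiene to an arene. The left side is one molecule, a bicyclic skeleton with C1 and C4 as bridgeheads and three two-carbon bridges between them: C8-C3, C5-C10 and C2-C7. The C5-C10 and C2-C7 bridges are each drawn with a double bond. C1-C3 breaks and C4-C8 breaks, which cuts the C8-C3 bridge free as a separate molecule. Every bond on the right side joins atoms that are already joined on the left, so no new connection appears between atoms. C8-C3 rises to a double bond, and that fragment is isopropyl vinyl ether, with C3 as a methylene end. The bridgeheads and the other two bridges make up benzene, a six-membered ring. C1-C5, C1-C7, C10-C4 and C4-C2 are drawn single on the left and gain double-bond character as ring bonds of the arene. C5-C10 and C2-C7 become ring bonds of the arene as well. At the reacting atoms, C8 carries an isopropoxy group through its oxygen, plus one hydrogen, and C3 carries two hydrogens. C1 and C4 carry one hydrogen each and no substituent. The level is B3LYP-D3(BJ)/def2-SVP in the gas phase, for geometries and harmonic frequencies too; throughout this class one molecule becomes two; both reaction energies are taken between the separate, relaxed molecules of the two sides, the reactant side's energy being taken off the product side's. For this step the calculation gives a reaction energy of -9.4 kcal/mol in electronic energy and of -12.5 kcal/mol with zero-point energy: its correction is -3.1 kcal/mol. The correction is a change in zero-point energy, the energy that every vibration keeps even at absolute zero: two molecules made from one have fewer vibrations together than the one had. Across all classes, over 8,144 computed steps in which one molecule becomes two (none larger than 24 non-hydrogen atoms), the median correction is -3.8 kcal/mol, four in five from -5.0 kcal/mol to -2.4 kcal/mol; for a step whose class is not counted, that gives: electronic reaction energy less 3.8 kcal/mol, margin 1.4 kcal/mol. For the 149 steps counted in this class alone the correction has a median of -4.4 kcal/mol and spans -4.9 kcal/mol to -3.6 kcal/mol in four cases of five; this step's own correction lies over that range. The class's rule gives a further step's reaction energy with zero-point energy as its electronic reaction energy less 4.4 kcal/mol, give or take 0.8 kcal/mol (how far that range reaches from its median); it is the correction's spread that the margin measures: how accurate the reaction energy is at this level is another matter. The coarser rule, worked on this step, gives -13.2 kcal/mol where the calculation has -12.5 kcal/mol: 0.7 kcal/mol apart, inside the coarser rule's margin of 1.4 kcal/mol. With the class known, -9.4 kcal/mol less 4.4 kcal/mol comes to -13.8 kcal/mol, which leaves 1.3 kcal/mol to the computed -12.5 kcal/mol, outside the class's margin of 0.8 kcal/mol; the nearer estimate is the coarser one.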